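Let us start with what you can read straight off the two drawings. The small partner is `[CH:7]#[N+:3][O-:2]`: three heavy atoms in a row, with C7 carrying one hydrogen at one end, N3 in the middle with a formal positive charge, and O2 at the other end with a formal negative charge. The other partner is `O=C1C=CC(=O)N1C[CH:5]=[CH2:4]`. Look at where its reacting atoms sit. C4 is a terminal methylene carbon. C5 is joined to it by a double bond, and C5 also carries a methylene group that leads to the nitrogen of a five-membered imide ring. That ring holds two carbonyl groups and a carbon-carbon double bond of its own, drawn the same way on both sides of the arrow.

Now the product, `O=C1C=CC(=O)N1C[C@H:5]1[CH:7]=[N:3][O:2][CH2:4]1`. What has to happen to get there? C7-C5 forms and O2-C4 forms, two new bonds. The drawing also shows that C7-N3 drops to a double bond and C5-C4 drops to a single bond. C5 ends up as a stereocentre that bears the methylene link to the imide. The reacting atoms C7, N3, O2, C4 and C5 form a ring of five atoms at the transition state.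

So here are the questions to carry along. How does the path run from one end to the other? Where on it does the transition state lie? How long are the two forming bonds there, and how high is the barrier?

Two conventions before any number appears. For the energies, barriers are counted from the complex of the two partners; unless something else is named they are given in electronic energy, in the gas phase, at B3LYP-D3(BJ)/def2-SVP. For the bonding, the bond orders are of Wiberg's kind, in the IAO basis.

Take the overall shape of the path: the path runs in one stage.

Now walk along it from the reactant end. What is there to look at near the start of the stretch? Look at the two gaps that must close, one at the carbon end of the small partner and one at its oxygen end. In the calculation, 2% into the stretch of the path in which the bonds change, the electronic energy at B3LYP-D3(BJ)/def2-SVP in the gas phase stands at 8.9 kcal/mol above the complex of the two partners; C7-C5 is 2.62 Å long (bond order 0.05), O2-C4 is 2.59 Å long (0.05).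

What do you look at next? Keep your eye on the same two distances and their bond orders, and on the energy, at the top of the profile. Where is that top? As computed, the transition state lies at 33% of the stretch of the path in which the bonds change, and judged by how far the bond changes have come, the transition state is early. At that place, 33% into the stretch of the path in which the bonds change, the electronic energy at B3LYP-D3(BJ)/def2-SVP in the gas phase stands at 15.6 kcal/mol above the complex of the two partners; C7-C5 is 2.22 Å long (bond order 0.30), O2-C4 is 2.34 Å long (0.23).

If you want a marker for each new bond on its own, the calculation supplies one: C7-C5 is half changed at 46% of the stretch of the path in which the bonds change, and O2-C4 is half changed at 54% of that stretch.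

That leaves the height of the climb. The path's own top corresponds to a barrier in electronic energy above the complex of the two partners at B3LYP-D3(BJ)/def2-SVP in the gas phase that comes to 15.6 kcal/mol. On the same geometries, the second method yields a barrier in electronic energy above the complex of the two partners at ωB97M-V/def2-TZVP//B3LYP-D3(BJ)/def2-SVP in the gas phase that comes to 18.7 kcal/mol.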